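Look at what the forecaster had on its desk. It could see the structures, the bonds that change, the level and the medium. It could see no number of the calculation: no energy, no length, no bond order. You start from the same place. Here is the reaction: `CCC(C)(C)[C:5]#[CH:7].C[S:3][OH:6]>>CCC(C)(C)[C:5](=[CH2:7])[S@:3](C)=[O:6]`. As drawn, from left to right, this step is a syn addition of a sulfenic acid to an alkyne over five centres, giving the vinyl sulfoxide. Partner A is `[CH:7]#[C:5]C(C)(C)CC`, which bears C5 and C7, and partner B is `C[S:3][OH:6]`, which bears H6, S3 and O6.

What does the drawing tell you? C7 is the terminal alkyne carbon and C5 is the internal one, joined to a quaternary carbon that bears two methyl groups and an ethyl group. S3 carries a methyl group and the hydroxyl oxygen O6. The bond C5-S3 forms, O6-H6 breaks, and C7-H6 forms.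

What did the forecaster make of this? The forecaster reasoned that all three bond changes would happen in a single synchronous event. The forecaster pictured a transition state midway along the path, with H6 shared between O6 and C7. The forecaster judged that this transition state should be central. The forecaster thought that the methyl and ethyl arms near C5 would get in the way of the incoming sulfur. That should raise the barrier, and it should leave the forming carbon-sulfur bond somewhat stretched. The forecaster reasoned that C7 had no substituent to stabilise a developing carbanion, so the hydrogen transfer would have to be advanced. From these arguments it expected a figure for the barrier and a distance for each forming bond.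

Now to the computed structures. Take the hydrogen in flight. On the oxygen side the calculation has O6-H6 at 0.98 Å at the reactant end of the path and O6-H6 at 1.17 Å at the transition state. On the carbon side the optimised geometry adds C7-H6 at 1.10 Å at the product end of the path and C7-H6 at 1.43 Å at the transition state. The forecast of 1.45 Å for C7-H6 came out 0.02 Å too long, which counts as a hit. Turn to the sulfur. Its new bond appears as C5-S3 at 1.85 Å at the product end of the path and C5-S3 at 2.42 Å at the transition state. The forecast of 2.35 Å for C5-S3 came out 0.07 Å too short, which counts as a hit.

Next question: how far has each bond come? By bond order is meant the Wiberg bond order in the IAO basis, by charge the IAO charge, at B3LYP-D3(BJ)/def2-SVP. You can read off a bond order of 0.38 for C7-H6 at the transition state, a bond order of 0.37 for C5-S3 and a bond order of 0.51 for O6-H6. Between the two alkyne carbons stands a bond order of 2.35 for C7-C5. On average the three forming and breaking bonds stand at 41% of their change in bond order. The blind forecast that the transition state would be central holds: this is a central transition state. The path runs in one stage, and along the path O6-H6 and C7-H6 change together. At the transition state, O6-H6 and C7-H6 are about equally far along.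

What passes between the partners? Partner B has given up 0.13 e of charge at the transition state, and partner A has taken up 0.13 e of charge at the transition state. At the sulfur you see S3 with a charge of 0.33 e at the reactant end of the path and S3 with a charge of 0.60 e at the transition state.

Now the energies, and for those you need the convention. Unless something else is named, an energy here is an electronic energy at PBE0-D3(BJ)/def2-TZVP on geometries from B3LYP-D3(BJ)/def2-SVP in the gas phase, and a barrier is counted from the complex of the two partners. Start with the price of distortion. The electronic distortion energy of partner B at B3LYP-D3(BJ)/def2-SVP in the gas phase, 19.4 kcal/mol, is smaller than that of partner A, 20.7 kcal/mol. Set against that price is an electronic interaction energy of -33.6 kcal/mol between the two distorted partners at the transition state at B3LYP-D3(BJ)/def2-SVP in the gas phase. The step as a whole carries a reaction energy of -26.8 kcal/mol in electronic energy between the minima at the two ends of the path at PBE0-D3(BJ)/def2-TZVP//B3LYP-D3(BJ)/def2-SVP in the gas phase. And how high is the pass? The barrier in electronic energy above the complex of the two partners in the gas phase, always with the saddle point and the minima on both sides as optimised at B3LYP-D3(BJ)/def2-SVP, comes to 17.1 kcal/mol at B3LYP-D3(BJ)/def2-SVP, 16.3 kcal/mol at B3LYP-D3(BJ)/def2-TZVP, 22.8 kcal/mol at M06-2X/6-311+G(d,p), 20.7 kcal/mol at M06-2X/def2-TZVP and 13.3 kcal/mol at PBE0-D3(BJ)/def2-TZVP. The blind forecast of 27.0 kcal/mol for the barrier in electronic energy above the complex of the two partners at PBE0-D3(BJ)/def2-TZVP//B3LYP-D3(BJ)/def2-SVP in the gas phase came out 13.7 kcal/mol too high.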